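Question: which bonds have to be made and broken in `CC(C)/[CH:8]=[S+:2]/[O-:1].C/[CH:9]=[CH:4]/OC(F)(F)F>>CC(C)[C@H:8]1[S:2][O:1][C@@H:4](OC(F)(F)F)[C@@H:9]1C`, and what barrier does the step carry?

The step drawn here, read from left to right, is a 1,3-dipolar cycloaddition of a sulfine (a thiocarbonyl oxide) to an alkene.

Two bonds have to be made, C8-C9 and O1-C4, and neither is present in the reactants; no bond breaks outright. The sulfine is `CC(C)/[CH:8]=[S+:2]/[O-:1]`. Its carbon C8 carries one hydrogen and an isopropyl group and is doubly bonded to S2, which bears the formal positive charge. O1, singly bonded to S2, bears the formal negative charge. As drawn, the isopropyl group and O1 stand trans across C8-S2. The alkene is `C/[CH:9]=[CH:4]/OC(F)(F)F`. Its double bond joins C9, which carries a methyl group and a hydrogen, to C4, which carries a hydrogen and a trifluoromethoxy group attached through its oxygen. As drawn, the methyl and trifluoromethoxy groups stand trans across C9-C4. The sulfine offers its two ends, C8 and O1, to the two alkene carbons: C8 meets C9, and O1 meets C4. C8-S2 drops to a single bond, and C9-C4 drops to a single bond. S2-O1 is drawn single on both sides of the arrow. At the saddle point the reacting atoms form a ring of five atoms, and the shape is exo. Endo and exo go by the alkene's methyl group here, and not by its ether group. The product `CC(C)[C@H:8]1[S:2][O:1][C@@H:4](OC(F)(F)F)[C@@H:9]1C` is a saturated ring closed through the new bonds, with S2 and O1 as neighbours in it and with no formal charges. C8 now bears the isopropyl group, C9 the methyl group and C4 the trifluoromethoxy group, each beside one hydrogen, and all three carbons are stereocentres as drawn.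

Electronic energies in the gas phase, barriers from the separated molecules; both levels on geometries from B3LYP-D3(BJ)/def2-SVP. This step's barrier reads 18.8 kcal/mol at M06-2X/def2-TZVP and 19.0 kcal/mol at ωB97M-V/def2-TZVP, a move by +0.2 kcal/mol. Over 423 steps of the class, computed alike, that change has a median of +0.3 kcal/mol; its middle eight tenths run from -0.3 kcal/mol to +0.8 kcal/mol: this step lies inside that span. The class's median move, +0.3 kcal/mol, is small: what counts on a next step of this class computed alike is the allowance: the barrier at M06-2X/def2-TZVP with the median added came within 0.6 kcal/mol of the barrier at ωB97M-V/def2-TZVP in eight of ten or more of these steps. On this step itself 18.8 kcal/mol with the median added gives 19.1 kcal/mol, 0.1 kcal/mol from the 19.0 kcal/mol at ωB97M-V/def2-TZVP: within that allowance.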